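`CC(C)(C)[N+:3](=[CH2:1])[O-:9].Cl[C:7]#[CH:5]>>CC(C)(C)[N:3]1[CH2:1][C:7](Cl)=[CH:5][O:9]1`

`CC(C)(C)[N+:3](=[CH2:1])[O-:9].C[C:7]#[CH:5]>>CC(C)(C)[N:3]1[CH2:1][C:7](C)=[CH:5][O:9]1`

The pair shown is made of two reactions of a single class: from left to right as drawn, a 1,3-dipolar cycloaddition of a nitrone to an alkyne each time.

Both the chloro member and the methyl member start from the same nitrone. In it N3 carries a tert-butyl group and O9 and is double-bonded to the methylene carbon C1; N3 bears a positive formal charge and O9 a negative one. Its partner on the left-hand side of each reaction is a terminal alkyne, with a triple bond between C7 and C5 and a hydrogen on C5. On the right-hand side of each reaction stands one molecule with a ring of five atoms: N3, C1, C7, C5 and O9. The right-hand side has two bonds that the left-hand side lacks: the new C1-C7 bond and the new O9-C5 bond. The C1-N3 double bond drops to a single bond, the C7-C5 triple bond is a double bond on the right, and the formal charges are gone. The one group that changes is the substituent on C7: a chlorine atom in the chloro member, a methyl group in the methyl member. On the left-hand side it sits on the alkyne carbon C7, next to C5. On the right-hand side it sits on the same atom, now a ring carbon, with C1 and C5 as neighbours.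

A reaction energy is, for both members, the difference between the separate, relaxed molecules of the two sides, left-hand side subtracted from right-hand side; neither kind of energy has structures of its own: structures and harmonic frequencies are those of B3LYP-D3(BJ)/def2-SVP; what is compared throughout is the reaction energy at B3LYP-D3(BJ)/def2-SVP in the gas phase; reaction energies are ranked with their signs, the more negative being the lower, and not ranked at 1.0 kcal/mol or less apart; in the free energies the temperature is 298.15 K and each molecule is an ideal gas at 1 atm; two molecules end as one in both reactions: translation and rotation are given up for vibration, a loss of entropy that the free energy counts and the electronic energy does not.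

In electronic energy the reaction energy of the chloro member is -53.5 kcal/mol and that of the methyl member -47.1 kcal/mol; the chloro member's reaction energy is the lower of the two, by 6.4 kcal/mol.

The chloro member's reaction energy in free energy amounts to -39.2 kcal/mol, the methyl member's to -31.6 kcal/mol: the chloro member is lower in reaction energy by 7.6 kcal/mol.

The difference, the methyl member's reaction energy less the chloro member's, is what a formal exchange would cost or give: the methyl member's reaction forwards together with the chloro member's backwards.

The step from electronic energy to free energy changes the reaction energy of the chloro member by +14.3 kcal/mol and that of the methyl member by +15.5 kcal/mol; that takes the difference from +6.4 kcal/mol to +7.6 kcal/mol: a change of 1.2 kcal/mol.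

Within the class (299 counted pairs from 305 reactions), the median sizes are 16.8 kcal/mol for the shift of a reaction energy and 0.5 kcal/mol for the change of a difference; in eight pairs out of ten the change stays at 1.1 kcal/mol or less; for the 191 pairs that can be ranked in electronic energy, the ranking in free energy is the same in 175, reversed in none and too close to call in 16; this pair was itself counted.

Looking ahead to the next pair of this class, take the difference as it stands in electronic energy and use that value in free energy: eight pairs out of ten stay within 1.1 kcal/mol; the lower member stays the lower in 175 of 191 pairs that can be ranked; single reaction energies are shifted at least twice as much, 16.8 kcal/mol against 0.5 kcal/mol in the median; the 1.1 kcal/mol reflects how the differences scatter, not how accurate the harmonic treatment is.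

The rule, applied to this pair, misses by 1.2 kcal/mol, outside the 1.1 kcal/mol allowed; the chloro member stays the lower member, in electronic energy and in free energy.

How often such an estimate holds was counted on some computed cases of the class; for further cases it may hold less often.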